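`C[N:9]=[N+:3]=[N-:5].Fc1ccccc1[C:4]#[CH:1]>>C[n:9]1[n:3][n:5][c:4](-c2ccccc2F)[cH:1]1`

`C[N:9]=[N+:3]=[N-:5].c1coc([C:4]#[CH:1])n1>>C[n:9]1[n:3][n:5][c:4](-c2ncco2)[cH:1]1`

The two reactions drawn here belong to one class: read from left to right, each is a 1,3-dipolar cycloaddition of an azide to an alkyne.

Same in both: the azide, methyl azide, a chain of three nitrogens with the methyl group on N9, a formal plus on N3 and a formal minus on the end atom N5. Same alkyne core too: a terminal carbon C1 that carries a hydrogen, triple-bonded to C4. The bond changes are shared by the two members: N9-C1 forms and N5-C4 forms, two new bonds, and nothing breaks outright. C1-C4 stays as a ring bond of the product, and so do N9-N3 and N3-N5. What differs is the one group on C4. The 2-fluorophenyl member has a benzene ring there, joined through one ring carbon, with fluorine on the neighbouring ring carbon. The oxazol-2-yl member has a five-membered oxazole ring there, joined through the carbon that lies between its oxygen and its nitrogen. C4 is itself one of the atoms getting a new bond, so the varied group sits directly on a reacting atom, with no spacer. Products: each member gives a triazole, a five-membered ring of three nitrogens and two carbons. It keeps the methyl group on N9, the hydrogen on C1 and the varied group on C4.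

The barriers are told in electronic energy, all of them at B3LYP-D3(BJ)/def2-SVP; no structure is optimised anew in the solvent model: the geometries are the gas-phase ones; both members' barriers are counted from the separated molecules; two barriers that lie 1.0 kcal/mol or less apart count as too close to call.

In the gas phase one finds a barrier of 14.9 kcal/mol for the 2-fluorophenyl member and of 13.6 kcal/mol for the oxazol-2-yl member: the oxazol-2-yl member has the lower one, by 1.3 kcal/mol.

The 2-fluorophenyl member comes to a barrier of 15.7 kcal/mol in a conductor-like polarizable continuum model of toluene, the oxazol-2-yl member to one of 14.0 kcal/mol; between the two lies a gap of 1.7 kcal/mol, the oxazol-2-yl member being the lower.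

From the gas phase to the conductor-like model of toluene the 2-fluorophenyl member's barrier moves by +0.8 kcal/mol and the oxazol-2-yl member's by +0.4 kcal/mol; the oxazol-2-yl member's barrier less the 2-fluorophenyl member's makes a gap of -1.3 kcal/mol before the change and of -1.7 kcal/mol after, a move of 0.4 kcal/mol.

Among 420 counted pairs that 327 reactions of the class form, the median size of a barrier's move is 1.2 kcal/mol, that of a gap's move 0.2 kcal/mol; 0.5 kcal/mol or less holds for eight of ten gaps; among the 226 pairs with a called gap in the gas phase the order is the same in the conductor-like model of toluene for 201, the other way round for none and too close to call for 25; the count holds this pair too.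

With a further pair of the class in view, the gap in the gas phase carries over to the conductor-like model of toluene as it is, within 0.5 kcal/mol in eight cases of ten; a single barrier is another matter: its median move, 1.2 kcal/mol, is at least twice the gap's, 0.2 kcal/mol; the 0.5 kcal/mol comes from the spread of the gaps' moves and holds nothing of the error of the continuum model.

This pair's gap moves by 0.4 kcal/mol, within the 0.5 kcal/mol that eight of ten keep; the order of the two holds, with the oxazol-2-yl member the lower in the gas phase as in the conductor-like model of toluene.

How often such an estimate holds was counted on some computed cases of the class; for further cases it may hold less often.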